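Start with what the forecaster could see and what it could not. It had the two structures, the bonds that change, the level and the medium, and it had no number from the calculation at all. Here is the step as drawn, so that you can read it for yourself, atom by atom: `C[C@:7]1([CH:2]=O)[CH:4]=[CH:8][CH:6]=[C:3]1Br>>C[C:7]1=[CH:4][CH:8]=[CH:6][C@@:3]1(Br)[CH:2]=O`.

As drawn, from left to right, this step is a [1,5]-sigmatropic shift of an acyl group around a cyclopentadiene ring.

What do you see on the left? A ring of five carbons. One of them, C7, carries a methyl group and the formyl carbon C2. Its neighbour C3 carries a bromine and is doubly bonded to C6, while C4 and C8 share the other ring double bond. What do you see on the right? C3 carries both the bromine and C2, and C7 keeps its methyl group and is doubly bonded to C4. Notice that C3 and C7 are bonded to each other in the ring on both sides. So the formyl group passes between two neighbouring ring atoms. The drawn changes are these: C2-C3 forms and C2-C7 breaks. Around the ring, C7-C4 rises to a double bond and so does C6-C8, while C3-C6 drops to a single bond and so does C8-C4. That is everything the drawing can give you.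

From here on the reasoning is the forecaster's, and you should read each line as an expectation. How high should the climb be? The forecaster reasoned that acyl groups should be among the easiest groups to migrate. It argued that the carbonyl group could accept electron density from the ring while C2 was bonded to both ring carbons. The forecaster judged that neither the methyl group on C7 nor the bromine on C3 should raise the barrier much. The forecaster concluded that the barrier should stay under what a migrating methyl group or hydrogen would need.

And the shape of the saddle point? The forecaster reasoned that the forming bond and the breaking bond were of the same type. It concluded that the transition state should be central. It expected both partial bonds to have close lengths. The forecaster thought the bromine on C3 should leave C2-C3 slightly the longer of the two.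

Now leave the reasoning and turn to the calculation. Unless the sentence names something else, read every energy as free energy (harmonic, 1 M) at B3LYP-D3(BJ)/def2-TZVP on geometries from B3LYP-D3(BJ)/def2-SVP in the gas phase and every barrier as measured from the minimum at the reactant end of the path. How high is the climb? The computed answer is a barrier that comes to 15.7 kcal/mol in free energy (harmonic, 1 M) above the minimum at the reactant end of the path at B3LYP-D3(BJ)/def2-TZVP//B3LYP-D3(BJ)/def2-SVP in the gas phase. The blind forecast of 20.0 kcal/mol for the barrier in free energy (harmonic, 1 M) above the minimum at the reactant end of the path at B3LYP-D3(BJ)/def2-TZVP//B3LYP-D3(BJ)/def2-SVP in the gas phase lies 4.3 kcal/mol over the calculated value. Across the whole step the calculation has a reaction energy that comes to 0.0 kcal/mol in free energy (harmonic, 1 M) between the minima at the two ends of the path at B3LYP-D3(BJ)/def2-TZVP//B3LYP-D3(BJ)/def2-SVP in the gas phase.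

What of the path itself? The path runs in one stage. Its saddle point has a single imaginary frequency of 457i cm-1. Of the stretching of the two forming and breaking bonds in the imaginary mode, C2-C3 makes up 54%. Of the stretching of the two forming and breaking bonds in the imaginary mode, C2-C7 makes up 46%.

Now the two bonds that carry the shift, one at a time. Take C2-C3, the new bond. The path ends on a C2-C3 distance of 1.54 Å at the product end of the path, and the saddle point has a C2-C3 distance of 1.92 Å at the transition state. The forecast of 2.12 Å for C2-C3 is 0.20 Å longer than the calculated value. Then take C2-C7, the bond that breaks. The path starts from a C2-C7 distance of 1.55 Å at the reactant end of the path, and the saddle point has a C2-C7 distance of 1.93 Å at the transition state. The forecast of 2.05 Å for C2-C7 is 0.12 Å longer than the calculated value and counts as a hit. Side by side, C2-C3 at the transition state, 1.92 Å, and C2-C7, 1.93 Å, are about the same.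

Lengths are one measure, and you can ask for a second. By bond order is meant the Wiberg bond order in the IAO basis, by charge the IAO charge, at B3LYP-D3(BJ)/def2-SVP. The two partial bonds at the saddle point show a bond order of 0.42 for C2-C3 at the transition state and a bond order of 0.40 for C2-C7. Around the ring, the saddle point has a bond order of 1.30 for C7-C4 and a bond order of 1.44 for C6-C8. Alongside them stand a bond order of 1.30 for C3-C6 and a bond order of 1.42 for C8-C4.

How far has each partner in the shift come? C2-C3 has made 43% of its change in bond order, and C2-C7 has made 57% of its change in bond order. On average the two forming and breaking bonds stand at 50% of their change in bond order. For the look of the saddle point, the blind forecast that the transition state would be central holds: the saddle point is central.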